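`COC(OC)[CH2:8][OH:7].C1C[C:4](=[O:2])C1`

The one position that varies in this series is the group on C8, and five groups are tried there: dimethoxymethyl, cyclopropyl, oxazol-2-yl, difluoromethyl and methoxymethyl. The alcohols that carry them are `COC(CO)OC`, `OCC1CC1`, `OCc1ncco1`, `OCC(F)F` and `COCCO`. The partner is the same in each case, the ketone `O=C1CCC1`, a ring of four carbons. Everything that differs between the members lies on the alcohol side.

The reaction as drawn for the dimethoxymethyl member is `COC(OC)[CH2:8][OH:7].C1C[C:4](=[O:2])C1>>COC(OC)[CH:8]=[O:7].C1C[CH:4]([OH:2])C1`. Two hydrogens pass from the alcohol to the ketone: H8 goes from C8 to C4, and H7 goes from O7 to O2. H8-C8 and O7-H7 break; H8-C4 and H7-O2 form. In the drawn products C8-O7 rises to a double bond and C4-O2 drops to a single bond. The same four bonds form or break in all five members. The ketone gives the same alcohol each time, `OC1CCC1`, and the alcohol of each member gives an aldehyde, here `COC(C=O)OC`.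

The group that varies stands directly on C8, the carbon that gives up H8, and in the drawn reactants it is bonded to neither C4 nor O2. In all five members the atom bonded to C8 is a carbon. Three of the groups are open chains: the carbon on C8 bears two oxygens in dimethoxymethyl, two fluorines in difluoromethyl and one oxygen in methoxymethyl. Two of the groups are rings: cyclopropyl is a ring of three carbons, and oxazol-2-yl is a five-membered ring joined through the carbon between its oxygen and its nitrogen. A second grouping cuts across the first. Cyclopropyl carries only carbon and hydrogen, while each of the other four has oxygen, fluorine or nitrogen on the atom bonded to C8. How high is the barrier in each member, and what changes from member to member along with it?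

What follows is electronic energy at ωB97M-V/def2-TZVP on geometries from B3LYP-D3(BJ)/def2-SVP in the gas phase, with each barrier counted from the separated molecules, wherever nothing else is named. The lowest barrier in electronic energy above the separated molecules at ωB97M-V/def2-TZVP//B3LYP-D3(BJ)/def2-SVP in the gas phase in the series is 30.5 kcal/mol, for the cyclopropyl member. At the other side of the series, the highest barrier in electronic energy above the separated molecules at ωB97M-V/def2-TZVP//B3LYP-D3(BJ)/def2-SVP in the gas phase in the series is 34.6 kcal/mol, for the difluoromethyl member. Across the five, the calculation finds a range of 4.1 kcal/mol between the lowest and the highest value of the barrier in electronic energy above the separated molecules at ωB97M-V/def2-TZVP//B3LYP-D3(BJ)/def2-SVP in the gas phase in the series. Between these values comes a barrier of 31.8 kcal/mol in electronic energy above the separated molecules at ωB97M-V/def2-TZVP//B3LYP-D3(BJ)/def2-SVP in the gas phase for the methoxymethyl member. The computed values also include a barrier of 32.8 kcal/mol in electronic energy above the separated molecules at ωB97M-V/def2-TZVP//B3LYP-D3(BJ)/def2-SVP in the gas phase for the dimethoxymethyl member. The remaining member has a barrier of 33.1 kcal/mol in electronic energy above the separated molecules at ωB97M-V/def2-TZVP//B3LYP-D3(BJ)/def2-SVP in the gas phase for the oxazol-2-yl member.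

The first quantity to set beside these barriers is the energy of the whole reaction, from the alcohol and the ketone to the aldehyde and the ring alcohol. In rising order of the reaction energy in electronic energy between the separate, relaxed molecules of the two sides at ωB97M-V/def2-TZVP//B3LYP-D3(BJ)/def2-SVP in the gas phase: the cyclopropyl member, 1.9 kcal/mol; the oxazol-2-yl member, 7.6 kcal/mol; the methoxymethyl member, 8.7 kcal/mol; the dimethoxymethyl member, 9.9 kcal/mol; the difluoromethyl member, 12.7 kcal/mol. Does the reaction energy go along with the barrier here? Among the five members, in seven of the eight pairs that differ in both, the lower barrier in electronic energy above the separated molecules at ωB97M-V/def2-TZVP//B3LYP-D3(BJ)/def2-SVP in the gas phase goes with the lower reaction energy between the separate, relaxed molecules of the two sides, in the other one with the higher.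

The transition state itself comes next. For its bonds, by bond order is meant the Wiberg bond order in the IAO basis, at B3LYP-D3(BJ)/def2-SVP. As to its place on the path, the transition state is central in all five members. How far has the new bond to O2 come in each member? In rising order of the share of its change in bond order that H7-O2 has made at the transition state: the cyclopropyl member, 49%, and the oxazol-2-yl member, 49%, about the same; the methoxymethyl member, 55%, and the dimethoxymethyl member, 56%, and the difluoromethyl member, 57%, about the same. And how far has the bond that H7 leaves come? In rising order of the share of its change in bond order that O7-H7 has made at the transition state: the cyclopropyl member, 49%, and the oxazol-2-yl member, 49%, about the same; the dimethoxymethyl member, 55%, and the methoxymethyl member, 55%, and the difluoromethyl member, 57%, about the same.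

What do the individual members show? Among the members with a ring in the group on C8, at the transition state of the cyclopropyl member, H8-C4, H7-O2, H8-C8 and O7-H7 are about equally far along, and at the transition state of the oxazol-2-yl member, H8-C4, H7-O2, H8-C8 and O7-H7 are about equally far along. The open-chain members are taken one hydrogen at a time. At the transition state of the difluoromethyl member, H7-O2 and O7-H7 are about equally far along, and H8-C8 and H8-C4 are about equally far along at the transition state of the difluoromethyl member. At the transition state of the methoxymethyl member, H7-O2 and O7-H7 are about equally far along, and H8-C8 and H8-C4 are about equally far along at the transition state of the methoxymethyl member. How evenly do the bonds change overall? The calculation assigns a synchronicity of 0.95 at the transition state of the difluoromethyl member, a synchronicity of 0.96 at the transition state of the dimethoxymethyl member and a synchronicity of 0.96 at the transition state of the methoxymethyl member. The two ring groups come with a synchronicity of 0.99 at the transition state of the cyclopropyl member and a synchronicity of 0.99 at the transition state of the oxazol-2-yl member.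

H7 is the hydrogen passing between O7 and O2, and its two distances can be read member by member. The optimised structures have lengths of 1.21 Å for H7-O2 and 1.18 Å for O7-H7 at the transition state of the cyclopropyl member, lengths of 1.19 Å for H7-O2 and 1.20 Å for O7-H7 at the transition state of the oxazol-2-yl member and lengths of 1.17 Å for H7-O2 and 1.22 Å for O7-H7 at the transition state of the methoxymethyl member. The remaining two have lengths of 1.16 Å for H7-O2 and 1.24 Å for O7-H7 at the transition state of the dimethoxymethyl member and lengths of 1.13 Å for H7-O2 and 1.27 Å for O7-H7 at the transition state of the difluoromethyl member. Does the H7-O2 distance go along with the barrier here? Among the five members, in every pair that differs in both, the lower barrier in electronic energy above the separated molecules at ωB97M-V/def2-TZVP//B3LYP-D3(BJ)/def2-SVP in the gas phase goes with the longer H7-O2 distance at the transition state; in three further pairs the barrier differs though that distance does not. Now the other distance, O7-H7. Among the five members, in every pair that differs in both, the lower barrier in electronic energy above the separated molecules at ωB97M-V/def2-TZVP//B3LYP-D3(BJ)/def2-SVP in the gas phase goes with the shorter O7-H7 distance at the transition state; in three further pairs the barrier differs though that distance does not.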